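Let us start with what is drawn. The reactant `NC1NC(=O)[NH:5][CH:6]=[CH:9]1` is a six-membered ring. N5 carries one hydrogen and sits between a carbonyl carbon on one side and C6 on the other. C6 is doubly bonded to C9, and C9 is attached to the ring carbon that bears the amino group. The product is `N[C@H]1NC(=O)[N@@H+:5]2[CH-:6][C@H:9]12`. The new bond N5-C9 forms. N5 is already joined to C6 and C6 to C9, so a three-membered ring closes, fused onto what is now a five-membered one. As drawn, N5 ends with four neighbours and a positive formal charge, C6 ends with a negative formal charge, and C6-C9 drops to a single bond.

What would one expect from the drawings alone? The forecaster reasoned that the lone pair on N5 is tied up with the neighbouring carbonyl group and with the double bond, so that it should be a poor nucleophile. It reasoned that C9 should have no appetite for an attacking lone pair. The forecaster argued that the negative charge on C6 would have no group to steady it, and that a positive charge on a nitrogen next to a carbonyl would be unfavourable as well. With the small fused ring on top, the forecaster expected the product to lie high above the reactant. From this it expected a very high barrier and a late transition state that should look like the product. The forecaster thought the path would run in one stage, since only one bond forms and it pictured no intermediate to pause at.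

Now we walk the path. Two conventions before any number goes on the board: charges are IAO charges and bond orders are Wiberg bond orders in the IAO basis, and what follows is electronic energy at B3LYP-D3(BJ)/def2-SVP in the gas phase wherever nothing else is named, with each barrier counted from the minimum at the reactant end of the path.

We watch the gap between N5 and C9 on the reactant side of the summit: at 28% of the stretch of the path in which the bonds change the electronic energy at B3LYP-D3(BJ)/def2-SVP in the gas phase is 93.4 kcal/mol above the minimum at the reactant end of the path, with N5-C9 at 1.90 Å (bond order 0.36).

Where is the summit itself? In the calculation the transition state lies at 45% of the stretch of the path in which the bonds change. On its position, the blind forecast that the transition state would be late does not hold: judged by how far the bond changes have come, the transition state is central.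

How high is it? The path tops out with a barrier in electronic energy above the minimum at the reactant end of the path at B3LYP-D3(BJ)/def2-SVP in the gas phase that comes to 95.8 kcal/mol. Single points on the same geometries give a barrier in electronic energy above the minimum at the reactant end of the path at ωB97M-V/def2-TZVP//B3LYP-D3(BJ)/def2-SVP in the gas phase that comes to 92.0 kcal/mol. As for the height, the blind forecast of 70.0 kcal/mol for the barrier in electronic energy above the minimum at the reactant end of the path at B3LYP-D3(BJ)/def2-SVP in the gas phase lies 25.8 kcal/mol under the calculated value.

Beyond the summit we look at the same pair of atoms again, now on the product side: at 78% of the stretch of the path in which the bonds change the electronic energy at B3LYP-D3(BJ)/def2-SVP in the gas phase is 89.2 kcal/mol above the minimum at the reactant end of the path, with N5-C9 at 1.66 Å (bond order 0.78).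

That leaves the shape of the path. The blind forecast that the path would run in one stage holds: along the path the bonds change in one stage.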